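`C/[N+:3]([CH2-:5])=[CH:6]\C#N.C[CH:2]=[CH2:1]>>C[N:3]1[CH2:5][CH2:1][C@H:2](C)[C@H:6]1C#N`

`C/[N+:3]([CH2-:5])=[CH:6]\C#N.C1CC1[CH:2]=[CH2:1]>>C[N:3]1[CH2:5][CH2:1][C@H:2](C2CC2)[C@H:6]1C#N`

The two reactions shown share their class: either one, taken from left to right as drawn, is a 1,3-dipolar cycloaddition of an azomethine ylide to an alkene.

One group separates the two reactions: the methyl member carries a methyl group on C2, and the cyclopropyl member carries a cyclopropyl group there, joined to C2 through one carbon of its three-membered ring. On the left-hand side of each member stand two molecules. One is the azomethine ylide, in which N3 bears a methyl group and stands between the methylene end C5 and C6, and C6 bears a cyano group. The other is the alkene with its double bond C2-C1, where C1 is a terminal methylene carbon and C2 holds the changed group. On the right-hand side of each member stands one molecule, a five-membered ring of N3, C5, C1, C2 and C6 with no formal charges. Two bonds form in both members: C6-C2 and C5-C1. C2-C1 drops to a single bond, and the carbon-nitrogen double bond of the ylide is a single bond in the ring. No pair of atoms bonded on the left is unbonded on the right. The changed group stands directly on C2 on both sides, on an atom whose bonds change.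

At neither level is a structure relaxed again: reactants and products stand as optimised at B3LYP-D3(BJ)/def2-SVP; two reaction energies within 1.0 kcal/mol of each other are too close to call; otherwise the more negative one is named as the lower; only the level changes; the reaction energies stay electronic and in the gas phase; either member's reaction energy is a difference between the separate, relaxed molecules of the two sides: right-hand side less left-hand side.

At B3LYP/def2-SVP, -50.7 kcal/mol is computed as the reaction energy of the methyl member, -49.6 kcal/mol as that of the cyclopropyl member: a difference of 1.1 kcal/mol, and the methyl member lies lower.

The reaction energies at B3LYP-D3(BJ)/def2-SVP are -57.7 kcal/mol (the methyl member) and -57.2 kcal/mol (the cyclopropyl member), 0.5 kcal/mol from each other: no lower member is named.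

Subtracting the methyl member's reaction energy from the cyclopropyl member's gives the energy of a formal exchange: the cyclopropyl member's reaction forwards, the methyl member's backwards.

The step from B3LYP/def2-SVP to B3LYP-D3(BJ)/def2-SVP changes the reaction energy of the methyl member by -7.0 kcal/mol and that of the cyclopropyl member by -7.6 kcal/mol; with its sign, the difference is +1.1 kcal/mol before and +0.5 kcal/mol after the change, 0.6 kcal/mol apart.

In this class, where 381 pairs of 354 reactions are counted, signs aside, the median is 7.8 kcal/mol for a reaction energy's shift and 0.7 kcal/mol for a difference's change, and 1.3 kcal/mol bounds the change in eight pairs out of ten; a lower member is named at B3LYP/def2-SVP in 302 pairs; at B3LYP-D3(BJ)/def2-SVP that member stays lower in 269, gives way in 2, and the call is too close in 31; this pair was itself counted.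

For a pair of the class that was not counted, take the difference as it stands at B3LYP/def2-SVP and use that value at B3LYP-D3(BJ)/def2-SVP: eight pairs out of ten stay within 1.3 kcal/mol; the lower member stays the lower in 269 of 302 pairs that can be ranked; the 0.7 kcal/mol of a difference compares with 7.8 kcal/mol for a reaction energy on its own: at least double; what is measured is the change of level, not the error of either level.

The rule, applied to this pair, misses by 0.6 kcal/mol, within the 1.3 kcal/mol allowed; the ranking that can be given at B3LYP/def2-SVP, with the methyl member lower, is too close to call at B3LYP-D3(BJ)/def2-SVP.

How often such an estimate holds was counted on some computed cases of the class; for further cases it may hold less often.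

For steps of this kind the more reliable ωB97M-V/def2-TZVP puts the reaction energy about 7 kcal/mol lower than B3LYP-D3(BJ)/def2-SVP does.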